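`CC[C:2]#[N+:7][N-:9]C.N#C/[CH:3]=[CH:5]\C#N`

Look at the two structures and put your finger on C2: that is the one place where they differ. In `CC[C:2]#[N+:7][N-:9]C` C2 carries an ethyl group, and in `C[N-][N+]#CC(F)(F)F` it carries a trifluoromethyl group. Everything else is shared, including the other molecule, `N#C/[CH:3]=[CH:5]\C#N`, with a cyano group on each of C3 and C5.

Where does the changed group sit relative to the reacting atoms? Directly on one of them, as you can see by following the labels in the ethyl member: `CC[C:2]#[N+:7][N-:9]C.N#C/[CH:3]=[CH:5]\C#N>>CC[C:2]1=[N:7][N:9](C)[C@H:5](C#N)[C@@H:3]1C#N`. C2-C3 forms, N9-C5 forms, C2-N7 drops from a triple to a double bond, and C3-C5 drops to a single bond. N7 sits between C2 and N9 in both structures, and a five-membered ring closes through C2, N7, N9, C5 and C3. The group therefore stands on an atom that gains a bond.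

What does a change on C2 do to the barrier? And what happens to the charges on the reacting atoms? For the energies, the level is ωB97M-V/def2-TZVP//B3LYP-D3(BJ)/def2-SVP in the gas phase and the energies are given in electronic energy, unless something else is named; a barrier is counted from the separated molecules. In the calculation, going from the trifluoromethyl member to the ethyl member lowers the barrier in electronic energy above the separated molecules at ωB97M-V/def2-TZVP//B3LYP-D3(BJ)/def2-SVP in the gas phase by 6.6 kcal/mol, from 1.9 kcal/mol to -4.7 kcal/mol. Beside that stands the same pair at the level of the geometries, where the barrier in electronic energy above the separated molecules at B3LYP-D3(BJ)/def2-SVP in the gas phase for the trifluoromethyl member, -2.8 kcal/mol, is higher than that for the ethyl member, -8.4 kcal/mol.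

Now go to the transition states, and you need one more convention: by bond order is meant the Wiberg bond order in the IAO basis, by charge the IAO charge, at B3LYP-D3(BJ)/def2-SVP. How far along is each member at that point? Here the transition state is early in both members. What about the two new bonds, C2-C3 and N9-C5, across the pair? The two members are about the same in the mean share of their change in bond order that the two forming bonds have made, the charge on C5 and the synchronicity, all at the transition state.

Turn next to the atom that carries the group. What charge sits on C2? The charge on C2 at the transition state of the ethyl member, 0.07 e, is more positive than that at the transition state of the trifluoromethyl member, -0.04 e. And on C3, the atom that C2 is bonding to? The ethyl member shows a charge of -0.18 e on C3 at the transition state of the ethyl member, and the trifluoromethyl member shows a charge of -0.16 e on C3 at the transition state of the trifluoromethyl member.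

Where does each reaction end? The reaction energy in electronic energy between the separate, relaxed molecules of the two sides at ωB97M-V/def2-TZVP//B3LYP-D3(BJ)/def2-SVP in the gas phase for the trifluoromethyl member, -65.9 kcal/mol, is higher than that for the ethyl member, -68.3 kcal/mol.

Back at the transition state, take N9, the atom that bonds to C5. The charge on N9 at the transition state of the ethyl member, -0.20 e, is more negative than that at the transition state of the trifluoromethyl member, -0.14 e. Does the charge on N9 at the transition state go along with the barrier in this pair?

In this pair the lower barrier in electronic energy above the separated molecules at ωB97M-V/def2-TZVP//B3LYP-D3(BJ)/def2-SVP in the gas phase goes with the more negative charge on N9 at the transition state.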